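At the reactant end of the path, before any bond has started to change, two separate molecules are present, and the whole change is drawn in `[CH:7]#[N+:2][S-:5].CN(C)C(=O)[C:4]#[N:8]>>CN(C)C(=O)[c:4]1[s:5][n:2][cH:7][n:8]1`. The step drawn here, read from left to right, is a 1,3-dipolar cycloaddition of a nitrile sulfide to a nitrile. The nitrile sulfide `[CH:7]#[N+:2][S-:5]` is a chain of three heavy atoms, C7, N2 and S5 in that order. C7 carries one hydrogen and is joined to N2 by a triple bond. N2 carries the formal positive charge and has no substituent beyond its two chain neighbours. S5 stands at the other end of the chain, bonded to N2 alone, and carries the formal negative charge. The second reactant, `CN(C)C(=O)[C:4]#[N:8]`, is neutral as drawn. Its C4 and N8 are joined by a triple bond, and N8 is a bare chain end. C4 bears a dimethylamide group through that group's carbonyl carbon, which holds a doubly bonded oxygen and a nitrogen with two methyl groups. Of the five labelled atoms, two bear a substituent: C7 its hydrogen and C4 the dimethylamide group. S5, N2 and N8 bear none.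

Two bonds form between the molecules. C7-N8 joins the hydrogen-bearing carbon of the nitrile sulfide to the nitrogen of the second reactant. S5-C4 joins the sulfur to the carbon that bears the dimethylamide group. Each end of the three-atom chain thus finds one atom of the triple bond, so a ring closes. C7-N2 and N8-C4 go down in bond order: each is a triple bond in the reactants and a ring bond in the product. S5 stays bonded to N2. The product `CN(C)C(=O)[c:4]1[n:8][cH:7][n:2][s:5]1` contains a ring of five atoms. Going round it from S5, the atoms are S5, N2, C7, N8 and C4, and C4 closes back to S5. The product is neutral as drawn, with the formal charges of the nitrile sulfide gone. The dimethylamide group stands on C4, the ring carbon bonded to S5 and N8, and the hydrogen stands on C7, the ring carbon between N2 and N8.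

Energies are electronic, at B3LYP-D3(BJ)/def2-SVP in the gas phase, counted from the complex of the two partners; how far a bond has come means the share made of its change in Wiberg bond order between the path's two ends. 9.9 kcal/mol is the barrier, -50.3 kcal/mol the reaction energy. The saddle point has C7-N8 at 2.02 Å (bond order 0.33) and S5-C4 at 2.73 Å (bond order 0.21). At the saddle point the two forming bonds have come 21% of their way on the mean; its class, 55 steps computed alike, has a median of 20%, with eight of ten from 17% to 22%: this step lies at the upper edge of that span, within a point of its end. Of these steps the half with a reaction energy of -51.7 kcal/mol or under has its saddle points at a median of 18%, the other half at 21%: in this class the bonds have come less far at the saddle points of the more downhill steps; this step is of the less downhill half. Three classes, computed alike and ordered by their median reaction energies, each with that median and, behind it, the median of how far the bonds have come at its saddle points: this step's own class, 55 steps: -51.7 kcal/mol, 20%; 675 steps of the kind a 1,3-dipolar cycloaddition of a diazo compound to an alkene: -23.3 kcal/mol, 34%; 385 steps of the kind an azide-tetrazole ring closure: +0.9 kcal/mol, 36%. In this step's class the bonds have come within 3 points of the class's median in eight of ten or more of the steps: so much to allow for on a next step of the class; less far the more downhill that next step is. At the more reliable ωB97M-V/def2-TZVP the median reaction energy for the 1,3-dipolar cycloaddition of a diazo compound to an alkene would be about -31 kcal/mol in place of -23.3 kcal/mol. At ωB97M-V/def2-TZVP the median reaction energy for the azide-tetrazole ring closure would be about -5 kcal/mol in place of +0.9 kcal/mol, so over half of the steps counted for it are downhill, not uphill.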